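`c1coc([B:4](c2ccco2)[CH2:7][C:5]#[N:2])c1`

Boron, B4, carries two 2-furyl rings and a cyanomethyl arm in `[N:2]#[C:5][CH2:7][B:4](c1ccco1)c1ccco1`. In `[N:2]#[C:5][CH2:7][B:4](c1cccc(C#N)c1)c1cccc(C#N)c1` the arm is unchanged, and two 3-cyanophenyl rings sit on B4. The arm runs from the methylene carbon C7, bonded to B4, through C5 to the nitrile nitrogen N2.

What happens to these molecules is drawn for the 2-furyl member in `c1coc([B:4](c2ccco2)[CH2:7][C:5]#[N:2])c1>>c1coc([B:4](c2ccco2)[N:2]=[C:5]=[CH2:7])c1`. B4-N2 forms and B4-C7 breaks, and boron ends up on nitrogen at the end of a chain of three atoms. The 3-cyanophenyl member makes the same exchange of bonds. The one change between the two is thus the pair of rings on B4, an atom that gains one bond and loses another.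

What might the rings do to the barrier? The forecaster reasoned that the barrier would depend on the Lewis acidity of B4 and on how available its empty orbital would be to N2. The forecaster expected the 3-cyanophenyl rings to drain electron density and leave boron more eager to bind the nitrogen. The forecaster reasoned that the 2-furyl rings would feed electron density into that empty orbital and would have to give up this donation at the transition state. The forecaster therefore expected the 3-cyanophenyl member to have the lower barrier. It also expected the gap to be noticeable but not dramatic because the effects would be relayed through aryl rings.

Energies are given in electronic energy at ωB97M-V/def2-TZVP//B3LYP-D3(BJ)/def2-SVP in the gas phase, unless something else is named, and a barrier is counted from the reactant at its lowest located minimum. The blind forecast that the 3-cyanophenyl member would have the lower barrier holds: the barrier in electronic energy above the reactant at its lowest located minimum at ωB97M-V/def2-TZVP//B3LYP-D3(BJ)/def2-SVP in the gas phase for the 2-furyl member, 36.0 kcal/mol, is higher than that for the 3-cyanophenyl member, 25.2 kcal/mol. On the gap between the members, the blind forecast of 2.5 kcal/mol for the gap by which the 3-cyanophenyl member would lie below the other, both barriers taken in electronic energy above the reactant at its lowest located minimum at ωB97M-V/def2-TZVP//B3LYP-D3(BJ)/def2-SVP in the gas phase, came out 8.3 kcal/mol too small. Counted directly between the two, the barrier in electronic energy above the reactant at its lowest located minimum at ωB97M-V/def2-TZVP//B3LYP-D3(BJ)/def2-SVP in the gas phase of the 2-furyl member lies 10.8 kcal/mol above that of the 3-cyanophenyl member.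

How long are the reacting bonds at each transition state? The group sits on B4, and the new bond at that atom is B4-N2. B4-N2 at the transition state of the 2-furyl member, 1.73 Å, is longer than that bond at the transition state of the 3-cyanophenyl member, 1.69 Å. The bond that breaks at B4 is B4-C7. B4-C7 at the transition state of the 3-cyanophenyl member, 2.05 Å, is longer than that bond at the transition state of the 2-furyl member, 1.99 Å.

How far has each member's bond change come at that point? The bond orders are of Wiberg's kind, in the IAO basis, at B3LYP-D3(BJ)/def2-SVP. The two members are about the same in the mean share of their change in bond order that the two forming and breaking bonds have made and the synchronicity, all at the transition state, and the transition state is central in both members.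

Where does the step end, at `C=C=NB(c1ccco1)c1ccco1` and at `C=C=NB(c1cccc(C#N)c1)c1cccc(C#N)c1`? The reaction energy in electronic energy between the reactant and the product, each at its lowest located minimum at ωB97M-V/def2-TZVP//B3LYP-D3(BJ)/def2-SVP in the gas phase for the 2-furyl member, 6.0 kcal/mol, is higher than that for the 3-cyanophenyl member, -1.9 kcal/mol.

The method that supplied the geometries has barriers of its own: the barrier in electronic energy above the reactant at its lowest located minimum at B3LYP-D3(BJ)/def2-SVP in the gas phase for the 3-cyanophenyl member, 26.3 kcal/mol, is lower than that for the 2-furyl member, 38.8 kcal/mol.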